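Start with what the two drawn molecules carry. In `Br[c:3]1o[cH:6][cH:4][cH:8]1` the bromine sits on C3, and C3 is bonded to the ring oxygen and to C8. The other neighbour of that ring oxygen is C6, which carries a hydrogen and is bonded to C4. The ring has five atoms, and the two carbons next to its oxygen, C3 and C6, differ by what they bear: bromine on one, hydrogen on the other. In `C1CC1[CH:7]=[O:5]` the carbonyl carbon C7 carries a hydrogen and the cyclopropyl group, and O5 is double-bonded to C7.

Two new bonds must join C3 and C6 to C7 and O5, and there are two ways to pair these atoms. In the meta pairing, C6-C7 and C3-O5 form: `Br[c:3]1o[cH:6][cH:4][cH:8]1.C1CC1[CH:7]=[O:5]>>Br[C@@:3]12O[C@@H:6]([CH:4]=[CH:8]1)[C@@H:7](C1CC1)[O:5]2`. In the ortho pairing, C3-C7 and C6-O5 form: `Br[c:3]1o[cH:6][cH:4][cH:8]1.C1CC1[CH:7]=[O:5]>>Br[C@:3]12O[C@H:6]([CH:4]=[CH:8]1)[O:5][C@@H:7]2C1CC1`. In both pairings, the bond between C4 and C8 rises to a double bond and C7-O5 drops to a single bond. Each pairing then goes by two names, endo and exo, and that makes four paths, with these product sides: endo meta `Br[C@]12C=C[C@H](O1)[C@@H](C1CC1)O2`, exo meta `Br[C@]12C=C[C@H](O1)[C@H](C1CC1)O2`, exo ortho `Br[C@]12C=C[C@H](O[C@H]1C1CC1)O2` and endo ortho `Br[C@]12C=C[C@H](O[C@@H]1C1CC1)O2`. At each transition state the reacting atoms form a ring of six atoms.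

Three questions are open. How far has each new bond come at each transition state? How high is each barrier from the common start? Can the four paths be told apart? The bond orders are of Wiberg's kind, in the IAO basis, at B3LYP-D3(BJ)/def2-SVP.

Take the endo meta path. Its transition state shows lengths of 1.85 Å for C6-C7 and 2.00 Å for C3-O5 at the transition state of the endo meta path. In the calculation, C6-C7 has covered 63% of the way to its product bond order, and C3-O5 has covered 38% of the way to its product bond order. Now for the energies: the level is ωB97M-V/def2-TZVP//B3LYP-D3(BJ)/def2-SVP in the gas phase and the energies are given in electronic energy, unless something else is named; a barrier is counted from the separated molecules. This path has a barrier on the endo meta path of 27.5 kcal/mol in electronic energy above the separated molecules at ωB97M-V/def2-TZVP//B3LYP-D3(BJ)/def2-SVP in the gas phase. For the whole reaction it comes to a reaction energy of 3.1 kcal/mol in electronic energy between the separate, relaxed molecules of the two sides at ωB97M-V/def2-TZVP//B3LYP-D3(BJ)/def2-SVP in the gas phase on the endo meta path.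

The exo meta path pairs the same atoms. Its optimised transition state has lengths of 1.86 Å for C6-C7 and 2.01 Å for C3-O5 at the transition state of the exo meta path. Here C6-C7 has covered 64% of the way to its product bond order, and C3-O5 has covered 39% of the way to its product bond order. The path shows a barrier on the exo meta path of 27.7 kcal/mol in electronic energy above the separated molecules at ωB97M-V/def2-TZVP//B3LYP-D3(BJ)/def2-SVP in the gas phase. Its product side comes to a reaction energy of 2.2 kcal/mol in electronic energy between the separate, relaxed molecules of the two sides at ωB97M-V/def2-TZVP//B3LYP-D3(BJ)/def2-SVP in the gas phase on the exo meta path.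

On the exo ortho path the new bonds are C3-C7 and C6-O5. The transition state has lengths of 1.96 Å for C3-C7 and 1.93 Å for C6-O5 at the transition state of the exo ortho path. Computed bond orders add that C3-C7 has covered 58% of the way to its product bond order, and C6-O5 has covered 44% of the way to its product bond order. This path has a barrier on the exo ortho path of 28.0 kcal/mol in electronic energy above the separated molecules at ωB97M-V/def2-TZVP//B3LYP-D3(BJ)/def2-SVP in the gas phase. Its product side comes to a reaction energy of 1.9 kcal/mol in electronic energy between the separate, relaxed molecules of the two sides at ωB97M-V/def2-TZVP//B3LYP-D3(BJ)/def2-SVP in the gas phase on the exo ortho path.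

The endo ortho path makes the same two bonds. Its transition state shows lengths of 1.93 Å for C3-C7 and 1.95 Å for C6-O5 at the transition state of the endo ortho path. Here C3-C7 has covered 58% of the way to its product bond order, and C6-O5 has covered 44% of the way to its product bond order. The path has a barrier on the endo ortho path of 26.7 kcal/mol in electronic energy above the separated molecules at ωB97M-V/def2-TZVP//B3LYP-D3(BJ)/def2-SVP in the gas phase. Its product side comes to a reaction energy of 1.6 kcal/mol in electronic energy between the separate, relaxed molecules of the two sides at ωB97M-V/def2-TZVP//B3LYP-D3(BJ)/def2-SVP in the gas phase on the endo ortho path.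

Now put the two endo paths side by side. The barrier in electronic energy above the separated molecules at ωB97M-V/def2-TZVP//B3LYP-D3(BJ)/def2-SVP in the gas phase of the endo meta path and that of the endo ortho path lie 0.8 kcal/mol apart, which counts as about the same. On these two, the endo ortho path and the endo meta path lie too close to name a winner. The four paths together span a range of 1.3 kcal/mol between the lowest and the highest value of the barrier in electronic energy above the separated molecules at ωB97M-V/def2-TZVP//B3LYP-D3(BJ)/def2-SVP in the gas phase in the series.

What of the other pairs? Across the two names and the two pairings, the barrier in electronic energy above the separated molecules at ωB97M-V/def2-TZVP//B3LYP-D3(BJ)/def2-SVP in the gas phase on the endo ortho path, 26.7 kcal/mol, and that on the exo meta path, 27.7 kcal/mol, are about the same. For the two exo paths, the barrier in electronic energy above the separated molecules at ωB97M-V/def2-TZVP//B3LYP-D3(BJ)/def2-SVP in the gas phase on the exo meta path, 27.7 kcal/mol, and that on the exo ortho path, 28.0 kcal/mol, are about the same. Within the ortho pairing, going from the endo ortho path to the exo ortho path raises the barrier in electronic energy above the separated molecules at ωB97M-V/def2-TZVP//B3LYP-D3(BJ)/def2-SVP in the gas phase by 1.3 kcal/mol, from 26.7 kcal/mol to 28.0 kcal/mol.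

Which new bond has come further in the meta pairing? At the transition state of the exo meta path, C6-C7 is further along than C3-O5, and at the transition state of the endo meta path, C3-O5 is less advanced than C6-C7. And where does the saddle point stand on the way from the two molecules to the product? The transition state is central in all four paths.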